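Here is the step I have to run in my head: `c1cc([C:1]([CH:4]=[C:7]=[O:8])=[O:5])ccn1.C1C[C:2](=[O:6])C1>>c1cc([C:1]2=[CH:4][C:7](=[O:8])[O:6][C:2]3(CCC3)[O:5]2)ccn1`. The forecaster thought that the central ketene carbon C7 would be the most electrophilic site in the system. It reasoned that C7 would feel both a cumulated carbonyl and a vinylogous carbonyl. It argued that the pyridyl ketone would pull further electron density away through the chain.

Before I follow that thought, I fix the atoms. As drawn, from left to right, this step is a [4+2] cycloaddition of an alpha-oxoketene with a carbonyl compound to a 1,3-dioxin-4-one. Partner A is `[O:8]=[C:7]=[CH:4][C:1](=[O:5])c1ccncc1`, which bears C1, C4, O5, C7 and O8, and partner B is `[O:6]=[C:2]1CCC1`, which bears C2 and O6. Partner A has a pyridine ring on C1. C1 carries O5 as a carbonyl oxygen and is joined to C4. C4 is joined to C7, and C7 carries O8. Partner B is a ketone in a four-membered ring. C2 is its carbonyl carbon and O6 its oxygen. Two bonds form: O5-C2 and C7-O6. The product has a six-membered ring. C2 ends up bonded to both O5 and O6, so it becomes a spiro centre. C1-C4 rises to a double bond. O5-C1 drops to a single bond. C4-C7 drops to a single bond. C2-O6 drops to a single bond as well.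

Back to the forecaster. It reasoned that the ketone oxygen O6 would be the natural nucleophile. It expected C7-O6 to be the advanced bond at the transition state. O5 reaching C2 should be the weaker interaction, and O5-C2 should still be long. Next came the height. The forecaster pictured in-plane lone pairs on the oxygens keeping the intrinsic barrier low. It argued that joining two molecules would cost translational and rotational freedom. That cost should come on top of the electronic barrier in the free energy. Last came the position of the saddle point. The forecaster judged that partner A would be a high-energy reactive species and that the product would be a stable closed-shell molecule. It concluded that the step should run clearly downhill, with the transition state on the early side.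

Now I go through the calculation, one question at a time. I start with the energy. Energies are given in free energy (low modes after Grimme, 1 M) at ωB97M-V/def2-TZVP//B3LYP-D3(BJ)/def2-SVP in the gas phase, unless something else is named, and a barrier is counted from the separated molecules. The climb comes out as a barrier of 16.3 kcal/mol in free energy (low modes after Grimme, 1 M) above the separated molecules at ωB97M-V/def2-TZVP//B3LYP-D3(BJ)/def2-SVP in the gas phase. The blind forecast of 21.0 kcal/mol for the barrier in free energy (low modes after Grimme, 1 M) above the separated molecules at ωB97M-V/def2-TZVP//B3LYP-D3(BJ)/def2-SVP in the gas phase came out 4.7 kcal/mol too high. For the whole step, the calculation has a reaction energy in free energy (low modes after Grimme, 1 M) between the separate, relaxed molecules of the two sides at ωB97M-V/def2-TZVP//B3LYP-D3(BJ)/def2-SVP in the gas phase that comes to -11.5 kcal/mol.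

Next I turn to the geometry. The optimised saddle point has a single imaginary frequency of 147i cm-1. O5-C2 makes up 45% of the stretching of the two forming bonds in the imaginary mode, and C7-O6 makes up 55% of the stretching of the two forming bonds in the imaginary mode. I take the bond to the ketone carbon now. The structure shows O5-C2 measuring 2.26 Å at the transition state. The forecast of 2.35 Å for O5-C2 came out 0.09 Å too long, which counts as a hit. The path ends with O5-C2 measuring 1.43 Å at the product end of the path. The bond to the ketene carbon is my next stop. Here the structure has C7-O6 measuring 1.90 Å at the transition state. The forecast of 1.85 Å for C7-O6 came out 0.05 Å too short, which counts as a hit. This bond ends with C7-O6 measuring 1.38 Å at the product end of the path.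

Then I check the frontier orbitals. Partner A brings the HOMO of partner A at -7.3 eV at B3LYP-D3(BJ)/def2-SVP and the LUMO of partner A at -2.3 eV at B3LYP-D3(BJ)/def2-SVP. Partner B brings the HOMO of partner B at -6.8 eV at B3LYP-D3(BJ)/def2-SVP and the LUMO of partner B at -0.8 eV at B3LYP-D3(BJ)/def2-SVP. The gap from the HOMO of partner A to the LUMO of partner B at B3LYP-D3(BJ)/def2-SVP, 6.5 eV, is larger than the gap from the HOMO of partner B to the LUMO of partner A at B3LYP-D3(BJ)/def2-SVP, 4.4 eV.

Now I count electrons. By bond order is meant the Wiberg bond order in the IAO basis, by charge the IAO charge, at B3LYP-D3(BJ)/def2-SVP. Which way has the density gone at the transition state? Partner B has given up 0.17 e of charge at the transition state, and partner A has taken up 0.17 e of charge at the transition state.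

One question remains: how far has the bonding come? The two new contacts show O5-C2 with a bond order of 0.13 at the transition state and C7-O6 with a bond order of 0.33. The chain of partner A shows C1-C4 with a bond order of 1.22, O5-C1 with a bond order of 1.59 and C4-C7 with a bond order of 1.42. The ketene end has O8-C7 with a bond order of 2.00, and the ketone has C2-O6 with a bond order of 1.65. O5-C2 has made 14% of its change in bond order, and C7-O6 has made 33% of its change in bond order. The two forming bonds have made 24% of their change in bond order on average. The blind forecast that the transition state would be early holds: the saddle point is early.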